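How high is the barrier of this step, and which of the numbers people quote is "the barrier"?

Let us start with the drawing, because everything else hangs on it: `COC(=O)[C@:4]12[C@](C)(SC)C[C@H:1]([CH:8]=[CH:6]1)[O:7][C:2]2=O>>COC(=O)[C:4]1=[CH:6][CH:8]=[CH:1]C[C@@]1(C)SC.O=[C:2]=[O:7]`. C4 carries the ester group, and its ring neighbour carries a methyl group and a methylthio group. C1 carries the lactone oxygen O7, and C2 is the lactone carbonyl carbon, bonded to O7 and to C4. The drawn carbon ring has six members, and the lactone spans it as a bridge. Now compare the two sides. C4-C2 and C1-O7 break, and the bridge leaves as carbon dioxide, so O7-C2 gains double-bond character. In the ring, C4-C6 rises to a double bond and C8-C1 rises to a double bond, while C6-C8 drops to a single bond. The step drawn here, read from left to right, is a retro-Diels-Alder loss of carbon dioxide from the bicyclic adduct of a 2-pyrone and an alkene.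

Before any calculation, what might one guess from these structures? The forecaster reasoned that the ester group on C4 would lower the barrier, because C4 ends up as an alkene carbon conjugated with the ester carbonyl. The forecaster expected the loss of the bridge to lower it as well. The forecaster expected the reaction to release energy, because the bicycle would be gone and a conjugated diene and carbon dioxide would form.

Now we need a convention for counting. Unless something else is named, an energy here is an electronic energy at ωB97M-V/def2-TZVP on geometries from B3LYP-D3(BJ)/def2-SVP in the gas phase, and a barrier is counted from the reactant at its lowest located minimum. The calculation follows the transition state with the carbonyl of the methyl ester s-trans to the forming C4-C6 double bond and gives this step a 35.6 kcal/mol barrier in electronic energy above the reactant at its lowest located minimum at ωB97M-V/def2-TZVP//B3LYP-D3(BJ)/def2-SVP in the gas phase. The blind forecast of 29.0 kcal/mol for the barrier in electronic energy above the reactant at its lowest located minimum at ωB97M-V/def2-TZVP//B3LYP-D3(BJ)/def2-SVP in the gas phase came out 6.6 kcal/mol too low.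

That is one answer to your question, and the next answers all concern the same saddle point. We begin by changing the kind of energy. Adding the zero-point term gives a 33.1 kcal/mol barrier in electronic energy with zero-point energy above the reactant at its lowest located minimum at ωB97M-V/def2-TZVP//B3LYP-D3(BJ)/def2-SVP in the gas phase. The enthalpy scale gives a 33.4 kcal/mol barrier in enthalpy above the reactant at its lowest located minimum at ωB97M-V/def2-TZVP//B3LYP-D3(BJ)/def2-SVP in the gas phase.

The next quantity is the one that enters the rate of a step: the difference between the saddle point and the reactant, counted with the thermal and entropic terms. With harmonic modes the calculation has a 32.6 kcal/mol barrier in free energy (harmonic, 1 atm) above the reactant at its lowest located minimum at ωB97M-V/def2-TZVP//B3LYP-D3(BJ)/def2-SVP in the gas phase, and the treatment of low modes brings a 32.7 kcal/mol barrier in free energy (low modes after Grimme, 1 atm) above the reactant at its lowest located minimum at ωB97M-V/def2-TZVP//B3LYP-D3(BJ)/def2-SVP in the gas phase. Changing the standard state gives a 32.6 kcal/mol barrier in free energy (harmonic, 1 M) above the reactant at its lowest located minimum at ωB97M-V/def2-TZVP//B3LYP-D3(BJ)/def2-SVP in the gas phase and a 32.7 kcal/mol barrier in free energy (low modes after Grimme, 1 M) above the reactant at its lowest located minimum at ωB97M-V/def2-TZVP//B3LYP-D3(BJ)/def2-SVP in the gas phase.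

Next we hold the structures fixed and change the method: on the geometries optimised at B3LYP-D3(BJ)/def2-SVP, the saddle point's and those of the minima on both sides, the barrier in electronic energy above the reactant at its lowest located minimum in the gas phase comes to 28.5 kcal/mol at B3LYP-D3(BJ)/def2-SVP, 32.4 kcal/mol at PBE0-D3(BJ)/def2-TZVP, 35.7 kcal/mol at ωB97X-D/def2-SVP and 35.6 kcal/mol at ωB97M-V/def2-TZVP. Set against B3LYP-D3(BJ)/def2-SVP, PBE0-D3(BJ)/def2-TZVP//B3LYP-D3(BJ)/def2-SVP raises the barrier, counted from the reactant at its lowest located minimum, by 3.9 kcal/mol, both in electronic energy in the gas phase. Set against B3LYP-D3(BJ)/def2-SVP, ωB97X-D/def2-SVP//B3LYP-D3(BJ)/def2-SVP raises the barrier, counted from the reactant at its lowest located minimum, by 7.2 kcal/mol, both in electronic energy in the gas phase.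

The surroundings of the molecule come last. Going from the gas phase to a conductor-like polarizable continuum model of acetonitrile at B3LYP-D3(BJ)/def2-SVP, in electronic energy, lowers the barrier, counted from the reactant at its lowest located minimum, by 1.5 kcal/mol, and going from the gas phase to the SMD (solvation model based on density) continuum model of acetonitrile at B3LYP-D3(BJ)/def2-SVP, in electronic energy, lowers the barrier, counted from the reactant at its lowest located minimum, by 1.2 kcal/mol. Going from the gas phase to a conductor-like polarizable continuum model of toluene at B3LYP-D3(BJ)/def2-SVP, in electronic energy, moves the barrier, counted from the reactant at its lowest located minimum, by 0.8 kcal/mol, which counts as about the same, and going from the gas phase to the SMD (solvation model based on density) continuum model of toluene at B3LYP-D3(BJ)/def2-SVP, in electronic energy, moves the barrier, counted from the reactant at its lowest located minimum, by 0.5 kcal/mol, which counts as about the same.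

Finally, let us see where the step leads. The step has a reaction energy in electronic energy between the minima at the two ends of the path at B3LYP-D3(BJ)/def2-SVP in the gas phase that comes to -15.8 kcal/mol. It has a reaction energy in electronic energy between the minima at the two ends of the path at ωB97M-V/def2-TZVP//B3LYP-D3(BJ)/def2-SVP in the gas phase that comes to -10.7 kcal/mol. It also has a reaction energy in electronic energy between the separate, relaxed molecules of the two sides at ωB97M-V/def2-TZVP//B3LYP-D3(BJ)/def2-SVP in the gas phase that comes to -6.9 kcal/mol. The blind forecast of -14.0 kcal/mol for the reaction energy in electronic energy between the separate, relaxed molecules of the two sides at ωB97M-V/def2-TZVP//B3LYP-D3(BJ)/def2-SVP in the gas phase came out 7.1 kcal/mol too low.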